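I start with the drawing. The ethyl member is `CC[N:9]=[N+:3]=[N-:1].N#C[C:6](C#N)=[CH2:7]>>CC[N:9]1[N:3]=[N:1][CH2:7][C:6]1(C#N)C#N`. The cyanomethyl member is `N#CC[N:9]=[N+:3]=[N-:1].N#C[C:6](C#N)=[CH2:7]>>N#CC[N:9]1[N:3]=[N:1][CH2:7][C:6]1(C#N)C#N`. Both reactions use the same alkene, `[CH2:7]=[C:6](C#N)C#N`. C6 carries two cyano groups. C7 is a bare methylene end. The azide chain runs N9, N3, N1, with the varied group on N9. Two bonds must form: N9-C6 and N1-C7. Each product holds a five-membered ring made of N9, N3, N1, C7 and C6. I am sure of that much.

Now the one change. The group on N9 is ethyl in one member and cyanomethyl in the other. It sits directly on a reacting atom. In the cyanomethyl member, a cyano group hangs on the carbon attached to N9. Nothing else differs.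

What should this change do? The forecaster pictured the azide as the nucleophilic partner toward this alkene. It reasoned that anything pulling density out of the azide would raise the barrier. The forecaster expected the cyano group to pull density away by induction and weaken the azide's donation. It thought the ethyl group would leave the azide comparatively electron-rich. The forecaster expected the ethyl member to have the lower barrier. The forecaster guessed a size for that gap from the distance between the cyano group and the dipole.

Now the energies. What follows is electronic energy at ωB97M-V/def2-TZVP on geometries from B3LYP-D3(BJ)/def2-SVP in the gas phase, with each barrier counted from the separated molecules, wherever nothing else is named. On direction: the blind forecast that the ethyl member would have the lower barrier holds: the barrier in electronic energy above the separated molecules at ωB97M-V/def2-TZVP//B3LYP-D3(BJ)/def2-SVP in the gas phase for the cyanomethyl member, 19.4 kcal/mol, is higher than that for the ethyl member, 15.9 kcal/mol. The blind forecast of 2.5 kcal/mol for the gap by which the ethyl member would lie below the other, both barriers taken in electronic energy above the separated molecules at ωB97M-V/def2-TZVP//B3LYP-D3(BJ)/def2-SVP in the gas phase, came out 1.0 kcal/mol too small, which counts as a hit. From ethyl to cyanomethyl, the barrier in electronic energy above the separated molecules at ωB97M-V/def2-TZVP//B3LYP-D3(BJ)/def2-SVP in the gas phase of the cyanomethyl member lies 3.5 kcal/mol above that of the ethyl member.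

I turn to the transition states. The changed group sits on N9. The bonds to ask about are N9-C6, then N1-C7. How far has each one come? The bond orders are of Wiberg's kind, in the IAO basis, at B3LYP-D3(BJ)/def2-SVP. I begin with the position on the path: the transition state is early in both members. I take the ethyl member alone: N1-C7 is further along than N9-C6 at the transition state of the ethyl member. Now I set the two members beside each other: the two members are about the same in the mean share of their change in bond order that the two forming bonds have made, the share of its change in bond order that N9-C6 has made, the share of its change in bond order that N1-C7 has made and the synchronicity, all at the transition state.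

Where does the step end? I look at the two products: the reaction energy in electronic energy between the separate, relaxed molecules of the two sides at ωB97M-V/def2-TZVP//B3LYP-D3(BJ)/def2-SVP in the gas phase for the cyanomethyl member, -20.9 kcal/mol, is higher than that for the ethyl member, -24.1 kcal/mol.

Last I take the barriers again, from the method behind the geometries: the barrier in electronic energy above the separated molecules at B3LYP-D3(BJ)/def2-SVP in the gas phase for the ethyl member, 9.8 kcal/mol, is lower than that for the cyanomethyl member, 13.2 kcal/mol.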